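`O=c1o[cH:3][c:4](-c2ccccc2)[cH:7][cH:6]1.CS[C:8]#[CH:9]`

Bonds to make: C6-C8 and C3-C9, both labelled in `O=c1o[cH:3][c:4](-c2ccccc2)[cH:7][cH:6]1.CS[C:8]#[CH:9]>>CS[C:8]1=[CH:9][C@@H:3]2OC(=O)[C@H:6]1[CH:7]=[C:4]2c1ccccc1`. No bond breaks outright; the other changes are all changes of bond order. The pyrone is `O=c1o[cH:3][c:4](-c2ccccc2)[cH:7][cH:6]1` and the alkyne is `CS[C:8]#[CH:9]`. The step drawn here, read from left to right, is a Diels-Alder reaction of a 2-pyrone with an alkyne.

The pyrone ring has six members: the ring oxygen, the carbonyl carbon, then C6, C7, C4 and C3 in turn, back to the ring oxygen. C3 is bonded to the ring oxygen and carries a hydrogen. C6 is bonded to the carbonyl carbon and also carries a hydrogen. These two are the ends of the four-carbon stretch C3, C4, C7, C6 that takes up the alkyne. C4 carries the phenyl group and C7 a hydrogen; neither gets a new partner from the alkyne.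

In the alkyne, C8 carries the methylthio group through its sulfur, and C9 is the terminal carbon with its hydrogen. The pairing as drawn: C8, with the sulfur, bonds to C6, and C9 bonds to C3. C8-C9, a triple bond in the alkyne, drops to a double bond. Within the pyrone, C6-C7 drops to a single bond, C4-C3 drops to a single bond, and C7-C4 rises to a double bond.

The product, `CS[C:8]1=[CH:9][C@@H:3]2OC(=O)[C@H:6]1[CH:7]=[C:4]2c1ccccc1`, is bicyclic: a new six-membered carbon ring runs through C3, C4, C7, C6, C8 and C9, and the lactone link of ring oxygen and carbonyl carbon bridges C3 and C6. C3 now bears a hydrogen, the ring oxygen, C4 and C9; C6 bears a hydrogen, the carbonyl carbon, C7 and C8.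

Both barriers are electronic energies in the gas phase, counted from the separated molecules, on geometries from B3LYP-D3(BJ)/def2-SVP. The barrier of this step: 22.2 kcal/mol at B3LYP/def2-SVP; 13.4 kcal/mol at B3LYP-D3(BJ)/def2-SVP; the move, -8.8 kcal/mol. Among the 163 steps of its class computed alike the median move is -9.9 kcal/mol; between -11.0 kcal/mol and -8.7 kcal/mol lie eight of ten: this step lies inside that span. A next step of this class computed alike: its barrier at B3LYP/def2-SVP plus the class's median, give or take 1.2 kcal/mol, is what to expect at B3LYP-D3(BJ)/def2-SVP: it held in eight of ten or more of these steps. This step's own sum, 12.3 kcal/mol, misses its barrier at B3LYP-D3(BJ)/def2-SVP by 1.1 kcal/mol: within the allowance; taken as it is, the barrier at B3LYP/def2-SVP misses that at B3LYP-D3(BJ)/def2-SVP by 8.8 kcal/mol; this step is itself among the 163 steps counted. With the geometries unchanged, a better level, ωB97M-V/def2-TZVP, gives this step a barrier of 22.3 kcal/mol.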